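How far does the barrier of this ring closure depend on the kind of calculation, and what should I allow for on a next step of its kind?

Good question, and the answer starts with the groups as drawn in `C/[CH:5]=[C:7](O)\[C:4](O)=[N:6]\N>>C[CH:5]1[N:6](N)[C:4](O)=[C:7]1O`: C5 carries a methyl group and one hydrogen, C7 and C4 each carry a hydroxyl group, and N6 carries an amino group. What is called its class here: steps of two public data sets, computed anew, whose bonds form, break and change in order between the same elements and in the same pattern as this one's.

The reactant is a neutral open chain, and its four reacting atoms run C5, C7, C4, N6 along that chain. C7-C5 and C4-N6 are its two double bonds, and C4-C7 is the single bond that links them. The two ends of this stretch are C5, the carbon with the methyl group, and N6, the nitrogen with the amino group.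

One bond forms in this step: C5-N6, which joins those two ends. No bond breaks. Three bonds change order: C7-C5 drops to a single bond, C4-N6 drops to a single bond, and C4-C7 rises to a double bond. The nitrogen-nitrogen bond stays as drawn. No atom enters or leaves and no hydrogen moves, so reactant and product are isomers.

What is new in the product is a four-membered ring of N6, C5, C7 and C4. In it C5 bears the methyl group and its hydrogen, N6 bears the amino group, and C7 and C4 bear one hydroxyl group each, at the two ends of the ring's one double bond.

Gas phase, electronic energies, barriers from the minimum at the reactant end of the path; the geometries come from B3LYP-D3(BJ)/def2-SVP. Between M06-2X/def2-TZVP and ωB97M-V/def2-TZVP this step's barrier moves by -1.4 kcal/mol: from 53.1 kcal/mol to 51.7 kcal/mol. Of its class 261 steps are computed alike: for them that move has a median of -1.6 kcal/mol, and eight of ten lie between -2.2 kcal/mol and -1.2 kcal/mol: this step lies inside that span. The barrier at M06-2X/def2-TZVP with the class's median added came within 0.6 kcal/mol of the barrier at ωB97M-V/def2-TZVP in eight of ten or more of these steps: allow for as much on a next step of the class. For this step the sum is 51.5 kcal/mol and the barrier at ωB97M-V/def2-TZVP 51.7 kcal/mol: 0.2 kcal/mol apart, within the allowance; taken as it is, the barrier at M06-2X/def2-TZVP misses that at ωB97M-V/def2-TZVP by 1.4 kcal/mol; this step is one of the 261 steps counted.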